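I start with what the forecaster could see and what it could not. It saw the drawn structures, the bonds that change, the level and the medium. It saw no number from the calculation. I put myself in the same place for a moment and look at the step: `[H]/N=[C:5](C)\[N+:9](NO)=[C-:2]/[H]>>[H]/N=[C:5](C)\[CH:2]=[N:9]/NO`.

I read the left side. C2 carries a hydrogen and a formal negative charge. It is doubly bonded to N9, which carries a formal positive charge. N9 has three neighbours: C2, C5 and a nitrogen that bears an oxygen. C5 holds a methyl group and a double bond to an imino nitrogen, and its third neighbour is N9.

Now the right side. C2 still has its hydrogen and its double bond to N9. C5 still has its methyl group and its imino nitrogen, but its third neighbour is now C2. N9 keeps the nitrogen that bears the oxygen. Both formal charges are gone. That settles the bookkeeping: C5-C2 forms and C5-N9 breaks. So C5 moves from N9 to C2.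

What did the forecaster make of this? The forecaster thought of C2 as an end that wanted a new sigma bond. It expected the product to be a conjugated closed-shell system and much more stable than the reactant. The step should then release a great deal of energy. For that reason the forecaster expected an early transition state.

Then the height of the barrier. The forecaster judged C5 a good migrating group because it could share the lone pair of its imino nitrogen. It argued that the substituent on N9 would draw density from N9 and make C5-N9 easier to stretch. The reactant would also lie high in energy from the outset. The forecaster concluded that all this would keep the barrier down.

Then the geometry. At the transition state, C5-N9 should be stretched only modestly from its starting length. The forecaster expected C5-C2 to be still long at that point. Both lengths should speak for an early transition state.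

Now I turn to the calculation, one question at a time. I need the convention before I touch any energy. What follows is electronic energy at ωB97M-V/def2-TZVP on geometries from B3LYP-D3(BJ)/def2-SVP in the gas phase wherever nothing else is named, with each barrier counted from the minimum at the reactant end of the path.

I take the two ends of the path to begin with. The step carries a -41.4 kcal/mol reaction energy in electronic energy between the minima at the two ends of the path at ωB97M-V/def2-TZVP//B3LYP-D3(BJ)/def2-SVP in the gas phase.

How high is the climb between them? On the geometries optimised at B3LYP-D3(BJ)/def2-SVP, the saddle point's and those of the minima on both sides, the barrier in electronic energy above the minimum at the reactant end of the path in the gas phase comes to 42.7 kcal/mol at B3LYP-D3(BJ)/def2-SVP, 41.3 kcal/mol at M06-2X/def2-TZVP and 41.6 kcal/mol at ωB97M-V/def2-TZVP. The blind forecast of 22.0 kcal/mol for the barrier in electronic energy above the minimum at the reactant end of the path at ωB97M-V/def2-TZVP//B3LYP-D3(BJ)/def2-SVP in the gas phase lies 19.6 kcal/mol under the calculated value.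

I commit to the geometry next, and I begin with the bond that forms. The product gives me the reference, a C5-C2 distance of 1.49 Å at the product end of the path. The optimised transition state has a C5-C2 distance of 1.97 Å at the transition state. The forecast of 1.95 Å for C5-C2 is 0.02 Å shorter than the calculated value and counts as a hit.

The bond that breaks comes up now. I read a C5-N9 distance of 1.47 Å at the reactant end of the path and a C5-N9 distance of 1.85 Å at the transition state. The forecast of 1.65 Å for C5-N9 is 0.20 Å shorter than the calculated value.

What do the atoms do on the way? Bond orders are Wiberg bond orders in the IAO basis and charges are IAO charges, at B3LYP-D3(BJ)/def2-SVP. I note C2 with a charge of -0.27 e at the reactant end of the path and C2 with a charge of -0.36 e at the transition state. Beside it I write N9 with a charge of 0.01 e at the reactant end of the path and N9 with a charge of -0.11 e at the transition state. The third atom shows C5 with a charge of 0.23 e at the reactant end of the path and C5 with a charge of 0.26 e at the transition state.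

One question remains: how far have the bonds come? The calculation assigns a bond order of 0.37 for C5-C2 and a bond order of 0.44 for C5-N9. C5-C2 has made 32% of its change in bond order. C5-N9 has made 55% of its change in bond order. The two forming and breaking bonds have made 44% of their change in bond order on average. Along the path the bonds change in one stage. The blind forecast that the transition state would be early does not hold: this is a central transition state.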